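Look at the drawing before anything else: `Cl[C:6]([CH:8]=[C:10]=[O:3])=[O:7].Cl[C:1]#[CH:2]>>Cl[c:6]1[cH:8][c:10](=[O:3])[cH:2][c:1](Cl)[o:7]1`. What sits on the reacting atoms? In `[O:3]=[C:10]=[CH:8][C:6](=[O:7])Cl`, C6 carries a chlorine and the oxygen O7, C8 carries one hydrogen, and C10 carries O3. In `[CH:2]#[C:1]Cl`, C1 carries a chlorine and C2 carries one hydrogen. Two bonds form, O7-C1 and C10-C2. The product `O=c1cc(Cl)oc(Cl)c1` is a six-membered ring with one oxygen in it.

Now make one change. Replace the chlorine on C1 with a trifluoromethyl group, and the alkyne becomes `[CH:2]#[C:1]C(F)(F)F` and the product becomes `[O:3]=[c:10]1[cH:8][c:6](Cl)[o:7][c:1](C(F)(F)F)[cH:2]1`. Where does this change sit? Directly on C1, an atom that gains a bond, and right next to C2, which gains one too. The other partner stays as it was.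

What would you predict from the structures alone? The forecaster pictured the alkyne as the partner that supplies electron density to an electron-poor ketene. It reasoned that positive charge would build at C1 during the approach of O7. The forecaster argued that a chloro group would donate toward that centre and would make C2 a better nucleophile toward C10. The forecaster argued that a trifluoromethyl group would do the opposite on both counts. The forecaster concluded that the chloro member would have the lower barrier and guessed the size of the gap.

Barriers are counted from the separated molecules; unless something else is named they are given in electronic energy, in the gas phase, at ωB97M-V/def2-TZVP//B3LYP-D3(BJ)/def2-SVP. The blind forecast that the chloro member would have the lower barrier holds: the barrier in electronic energy above the separated molecules at ωB97M-V/def2-TZVP//B3LYP-D3(BJ)/def2-SVP in the gas phase for the trifluoromethyl member, 26.4 kcal/mol, is higher than that for the chloro member, 24.0 kcal/mol. As for the size of the gap, the blind forecast of 3.5 kcal/mol for the gap by which the chloro member would lie below the other, both barriers taken in electronic energy above the separated molecules at ωB97M-V/def2-TZVP//B3LYP-D3(BJ)/def2-SVP in the gas phase, came out 1.1 kcal/mol too large, which counts as a hit. From one member to the other, the barrier in electronic energy above the separated molecules at ωB97M-V/def2-TZVP//B3LYP-D3(BJ)/def2-SVP in the gas phase of the trifluoromethyl member lies 2.4 kcal/mol above that of the chloro member.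

What do the two transition states look like? The bond orders are of Wiberg's kind, in the IAO basis, at B3LYP-D3(BJ)/def2-SVP. Start at the carbon that carries the changed group, where O7-C1 forms. O7-C1 at the transition state of the trifluoromethyl member, 2.13 Å, is shorter than that bond at the transition state of the chloro member, 2.44 Å, and the share of its change in bond order that O7-C1 has made at the transition state of the trifluoromethyl member, 19%, is larger than that at the transition state of the chloro member, 8%.

Now turn to the other new bond, C10-C2, on the alkyne carbon that carries the hydrogen. C10-C2 at the transition state of the trifluoromethyl member, 2.09 Å, is longer than that bond at the transition state of the chloro member, 1.85 Å, and the share of its change in bond order that C10-C2 has made at the transition state of the trifluoromethyl member, 31%, is smaller than that at the transition state of the chloro member, 47%.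

How do the two bonds stand against each other within one member? At the transition state of the chloro member, C10-C2 is further along than O7-C1. And the position along the path? The transition state is early in both members.

Where does the step end? The reaction energy in electronic energy between the separate, relaxed molecules of the two sides at ωB97M-V/def2-TZVP//B3LYP-D3(BJ)/def2-SVP in the gas phase for the chloro member, -51.1 kcal/mol, is lower than that for the trifluoromethyl member, -48.4 kcal/mol.

Does the O7-C1 distance at the transition state go along with the barrier here?

In this pair the lower barrier in electronic energy above the separated molecules at ωB97M-V/def2-TZVP//B3LYP-D3(BJ)/def2-SVP in the gas phase goes with the longer O7-C1 distance at the transition state.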